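`[F:5][C:4][F:3].CC(C)(F)[C:7]#[CH:1]`

Two bonds have to be made, C4-C1 and C4-C7, and none has to be broken, in this reaction: `[F:5][C:4][F:3].CC(C)(F)[C:7]#[CH:1]>>CC(C)(F)[C:7]1=[CH:1][C@@:4]1([F:5])[F:3]`. The step drawn here, read from left to right, is an addition of a singlet carbene to an alkyne (a cyclopropene forms). The carbene is difluorocarbene: C4 carries F5 and F3 and has no other bond. The alkyne has its triple bond between C1 and C7. C1 is the terminal carbon and bears one hydrogen, while C7 bears a carbon that carries one fluorine and two methyl groups. Both new bonds end on C4, and C1-C7 drops from a triple to a double bond. New in the product is a three-membered ring of C1, C7 and C4 with that double bond inside it: C4 now bears F5, F3 and its two ring neighbours, C1 its hydrogen, and C7 the fluorinated carbon. Measured from the separated molecules, the two barriers share one level, B3LYP-D3(BJ)/def2-SVP, which also gave geometries and harmonic frequencies; each gas counts as ideal, 1 atm, 298.15 K; in this class two molecules meet at the saddle point. Zero-point energy, thermal enthalpy and entropy all change on the way up; the first two changes, and minus the temperature times the third, make the electronic barrier a free energy of activation. The electronic barrier of this step, 4.8 kcal/mol, becomes 16.0 kcal/mol in free energy: the correction amounts to +11.2 kcal/mol. The entropy term alone comes to +10.9 kcal/mol: at the saddle point two molecules move as one unit, and free motion has turned into vibration. The class is counted over 94 steps: their median correction is +11.8 kcal/mol, and four in five of them fall between +10.5 kcal/mol and +12.6 kcal/mol; the step told here lies inside that range. For a further step of the class: its electronic barrier plus 11.8 kcal/mol, margin 1.3 kcal/mol: enough in at least four of five counted steps. For this step the sum is 16.6 kcal/mol, the computed barrier 16.0 kcal/mol: a gap of 0.6 kcal/mol, inside the margin.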